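I start with the drawing: `N#CC[N:5]=[N+:1]=[N-:3].COc1ccc(C[C:6]#[CH:9])cc1>>COc1ccc(C[c:6]2[n:3][n:1][n:5](CC#N)[cH:9]2)cc1`. The azide chain runs N5, N1, N3, and N3 is its open end. N5 carries a methylene group, and that methylene bears the cyano group. The alkyne brings two reacting carbons. C9 is the terminal one and carries a hydrogen. C6 carries a methylene group that links it to a benzene ring, and the ring has a methoxy group para to that link. Two new bonds have to appear: N5-C9 and N3-C6. The drawn product holds a five-membered ring.

The step drawn here, read from left to right, is a 1,3-dipolar cycloaddition of an azide to an alkyne.

Now I want the height of the pass, and the phrase "the barrier" leaves things open. From which zero do I count? What becomes of the number if I keep the geometries and change the level? And where does the step end up?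

I settle the convention now. The level is ωB97M-V/def2-TZVP//B3LYP-D3(BJ)/def2-SVP in the gas phase and the energies are given in electronic energy, unless something else is named; a barrier is counted from the separated molecules. I take the separated molecules as my zero. That count yields a barrier of 19.0 kcal/mol at ωB97M-V/def2-TZVP//B3LYP-D3(BJ)/def2-SVP in the gas phase, in electronic energy, above the separated molecules.

Now the other zero. The two partners also form a complex, the minimum at the reactant end of the path. From this minimum I get a barrier of 24.5 kcal/mol at ωB97M-V/def2-TZVP//B3LYP-D3(BJ)/def2-SVP in the gas phase, in electronic energy, above the complex of the two partners.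

Same saddle point, second number. Next I want the gap between the two zeros, and I read it at the level of the geometries. Counted from the complex of the two partners the barrier in electronic energy at B3LYP-D3(BJ)/def2-SVP in the gas phase is 7.7 kcal/mol higher than counted from the separated molecules. One caution: in a basis of this size each partner borrows the other's basis functions once the two are close, which lowers the complex and the transition state by a few kcal/mol against the separated molecules (basis-set superposition). That caveat stays with this gap.

On to the second question. I hold the geometries fixed and change the level alone. On the geometries optimised at B3LYP-D3(BJ)/def2-SVP, the saddle point's and those of the minima on both sides, the barrier in electronic energy above the separated molecules in the gas phase comes to 13.2 kcal/mol at B3LYP-D3(BJ)/def2-SVP, 16.5 kcal/mol at B3LYP-D3(BJ)/def2-TZVP, 13.4 kcal/mol at PBE0-D3(BJ)/def2-SVP, 18.5 kcal/mol at ωB97X-D/6-311+G(d,p) and 19.0 kcal/mol at ωB97M-V/def2-TZVP. I write down each shift on its own, all against the level of the geometries. To begin, in electronic energy in the gas phase, the change from B3LYP-D3(BJ)/def2-SVP to B3LYP-D3(BJ)/def2-TZVP//B3LYP-D3(BJ)/def2-SVP raises the barrier, counted from the separated molecules, by 3.3 kcal/mol. Next, in electronic energy in the gas phase, the change from B3LYP-D3(BJ)/def2-SVP to PBE0-D3(BJ)/def2-SVP//B3LYP-D3(BJ)/def2-SVP moves the barrier, counted from the separated molecules, by 0.2 kcal/mol, which counts as about the same. And then, in electronic energy in the gas phase, the change from B3LYP-D3(BJ)/def2-SVP to ωB97X-D/6-311+G(d,p)//B3LYP-D3(BJ)/def2-SVP raises the barrier, counted from the separated molecules, by 5.3 kcal/mol.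

That leaves the third question, the far end of the path, where the triazole ring stands closed.

The step has a -67.9 kcal/mol reaction energy at B3LYP-D3(BJ)/def2-SVP in the gas phase, in electronic energy, between the minima at the two ends of the path. It also has a -69.8 kcal/mol reaction energy at ωB97M-V/def2-TZVP//B3LYP-D3(BJ)/def2-SVP in the gas phase, in electronic energy, between the minima at the two ends of the path.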